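`CC(C)(C)[C:4]1=[CH:7][CH2:5][CH2:9]1>>CC(C)(C)[C:4]([CH:7]=[CH2:5])=[CH2:9]`

`C[C:4]1=[CH:7][CH2:5][CH2:9]1>>C[C:4]([CH:7]=[CH2:5])=[CH2:9]`

The pair shown is made of two reactions of a single class: from left to right as drawn, an electrocyclic ring opening of a cyclobutene each time.

Both reactions start from the same kind of ring, a cyclobutene: four carbons and one double bond. Going round it, the atoms run C4, C7, C5, C9, with the double bond between C4 and C7. Each right-hand side is an open chain, C9, C4, C7, C5, with two double bonds. The change is the same in both reactions. C5-C9 breaks, and the ring is gone with it. C7-C4 drops to a single bond. C5-C7 rises to a double bond, and C4-C9 rises to a double bond as well. The one group that differs is on C4: a tert-butyl group in the tert-butyl member, a methyl group in the methyl member. On both sides of each reaction it sits directly on C4, an atom whose bonds change. C4 is bonded to C9, one end of the bond that breaks.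

Reaction energies are ranked with their signs, the more negative being the lower, and not ranked at 1.0 kcal/mol or less apart; the level B3LYP-D3(BJ)/def2-SVP and electronic energy are common to the four reaction energies; structures are not part of the comparison: reactants and products are the gas-phase ones in both media; both reaction energies are defined alike: the difference between the reactant and the product, each at its lowest located minimum, with the left-hand side subtracted.

In the gas phase the reaction energy of the tert-butyl member is -4.6 kcal/mol and that of the methyl member -9.6 kcal/mol; the two differ by 5.0 kcal/mol, with the methyl member the lower.

In a conductor-like polarizable continuum model of acetonitrile the tert-butyl member shows a reaction energy of -5.4 kcal/mol, the methyl member one of -10.4 kcal/mol; the two differ by 5.0 kcal/mol, with the methyl member the lower.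

Subtracting the tert-butyl member's reaction energy from the methyl member's gives the energy of a formal exchange: the methyl member's reaction forwards, the tert-butyl member's backwards.

The step from the gas phase to the conductor-like model of acetonitrile changes the reaction energy of the tert-butyl member by -0.8 kcal/mol and that of the methyl member by -0.8 kcal/mol; the difference is -5.0 kcal/mol both times: unchanged to the tenth.

Within the class (177 counted pairs from 120 reactions), 0.3 kcal/mol is the median size of a difference's change, 0.6 kcal/mol that of a reaction energy's shift; in eight pairs out of ten the change is 0.7 kcal/mol or less; a lower member is named in the gas phase in 114 pairs; in the conductor-like model of acetonitrile that member stays lower in 107, gives way in none, and the call is too close in 7; this pair is part of that count.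

If a further pair from the class is to be judged, the difference in the gas phase serves as the estimate in the conductor-like model of acetonitrile, to within 0.7 kcal/mol eight times out of ten; in 107 of the 114 ranked pairs the lower member stays the same; single reaction energies are shifted at least twice as much, 0.6 kcal/mol against 0.3 kcal/mol in the median; the 0.7 kcal/mol reflects how the differences scatter, not how accurate the continuum model is.

The rule holds exactly here: the difference is the same to the tenth at both settings; in the gas phase as in the conductor-like model of acetonitrile, the lower reaction energy belongs to the methyl member.

How often such an estimate holds was counted on some computed cases of the class; for further cases it may hold less often.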